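`c1ccc([N+:2](=[CH2:8])[O-:4])cc1.C/[CH:7]=[CH:3]/C(F)(F)F`

N2 of the nitrone carries a phenyl group and is bonded to the methylene end C8 and the oxygen O4; on the alkene, C3 bears the trifluoromethyl group and C7 the methyl group. The reaction as drawn is `c1ccc([N+:2](=[CH2:8])[O-:4])cc1.C/[CH:7]=[CH:3]/C(F)(F)F>>C[C@H:7]1[O:4][N:2](c2ccccc2)[CH2:8][C@@H:3]1C(F)(F)F`. C8-C3 and O4-C7 are the two new bonds, and they close a five-membered ring of O4, N2, C8, C3 and C7, while C3-C7 and C8-N2 each drop to a single bond. The step drawn here, read from left to right, is a 1,3-dipolar cycloaddition of a nitrone to an alkene.

From the structures one would expect the trifluoromethyl group on C3 to make the alkene poor in electrons. The forecaster reasoned, probably mistakenly, that joining C8 to C3 would be an electronically less favoured orientation; it is likely the favoured one, as it joins the nucleophilic O4 to C7, the alkene carbon farther from the trifluoromethyl group. In the forecaster's view, a substituent on each alkene carbon should raise the barrier further. The phenyl group was thought to lose its conjugation with the nitrone as N2 turned pyramidal, and that loss should raise the barrier as well. The forecaster expected a downhill step from two new sigma bonds replacing two pi bonds. The lost conjugation should trim that energy release a little.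

Here the level is ωB97M-V/def2-TZVP//B3LYP-D3(BJ)/def2-SVP in the gas phase, energies are told in electronic energy and a barrier is measured from the separated molecules, save where something else is named. The path passes through an exo transition state whose reacting atoms form a ring of five atoms. Endo and exo go by the alkene's methyl group here, and not by its trifluoromethyl group. The calculation finds a barrier that comes to 5.4 kcal/mol in electronic energy above the separated molecules at ωB97M-V/def2-TZVP//B3LYP-D3(BJ)/def2-SVP in the gas phase. Concerning that height, the blind forecast of 15.0 kcal/mol for the barrier in electronic energy above the separated molecules at ωB97M-V/def2-TZVP//B3LYP-D3(BJ)/def2-SVP in the gas phase lies 9.6 kcal/mol over the calculated value.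

Taking in zero-point energy, the step has a barrier that comes to 6.8 kcal/mol in electronic energy with zero-point energy above the separated molecules at ωB97M-V/def2-TZVP//B3LYP-D3(BJ)/def2-SVP in the gas phase. The enthalpy profile shows a barrier that comes to 6.3 kcal/mol in enthalpy above the separated molecules at ωB97M-V/def2-TZVP//B3LYP-D3(BJ)/def2-SVP in the gas phase. The free energy of activation is the difference in Gibbs free energy between the transition state and the separated reactants, at a stated temperature and standard state. The harmonic treatment yields a barrier that comes to 20.0 kcal/mol in free energy (harmonic, 1 atm) above the separated molecules at ωB97M-V/def2-TZVP//B3LYP-D3(BJ)/def2-SVP in the gas phase. Treating the low modes after Grimme gives a barrier that comes to 21.1 kcal/mol in free energy (low modes after Grimme, 1 atm) above the separated molecules at ωB97M-V/def2-TZVP//B3LYP-D3(BJ)/def2-SVP in the gas phase. In the molar standard state, the harmonic treatment returns a barrier that comes to 18.1 kcal/mol in free energy (harmonic, 1 M) above the separated molecules at ωB97M-V/def2-TZVP//B3LYP-D3(BJ)/def2-SVP in the gas phase. The same standard state with Grimme's low modes carries a barrier that comes to 19.2 kcal/mol in free energy (low modes after Grimme, 1 M) above the separated molecules at ωB97M-V/def2-TZVP//B3LYP-D3(BJ)/def2-SVP in the gas phase.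

The step ends with a reaction energy that comes to -34.9 kcal/mol in electronic energy between the minima at the two ends of the path at ωB97M-V/def2-TZVP//B3LYP-D3(BJ)/def2-SVP in the gas phase. The path also has a reaction energy that comes to -30.0 kcal/mol in electronic energy between the minima at the two ends of the path at B3LYP-D3(BJ)/def2-SVP in the gas phase. The two sides show a reaction energy that comes to -41.9 kcal/mol in electronic energy between the separate, relaxed molecules of the two sides at ωB97M-V/def2-TZVP//B3LYP-D3(BJ)/def2-SVP in the gas phase. The blind forecast of -30.0 kcal/mol for the reaction energy in electronic energy between the separate, relaxed molecules of the two sides at ωB97M-V/def2-TZVP//B3LYP-D3(BJ)/def2-SVP in the gas phase lies 11.9 kcal/mol over the calculated value.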